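`O=[C:5]=[CH:7]Cl.CCC(C)=[C:1]=[O:3]`

What has to be made, and what has to be unmade? C7-C1 forms and C5-O3 forms; C7-C5 drops to a single bond and C1-O3 drops to a single bond. Those four bonds are the whole of the change. In `O=[C:5]=[CH:7]Cl`, C7 carries the chlorine and a hydrogen, and C5 carries the oxygen. In `CCC(C)=[C:1]=[O:3]`, C1 carries O3, and its other neighbour bears a methyl and an ethyl group. The drawn product `CC/C(C)=C1\OC(=O)[C@H]1Cl` has a four-membered ring of one oxygen and three carbons. The step drawn here, read from left to right, is a [2+2] cycloaddition of two ketenes to a 4-alkylidene beta-lactone (the diketene type).

What does a barrier for this step rest on? On geometries, to begin with: the saddle point and the minima on both sides were optimised at B3LYP-D3(BJ)/def2-SVP in gas phase, and each further level here is a single point on those geometries. Two questions stay open. How high is the barrier at that level, and how far does the figure differ from level to level?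

A figure needs its terms stated: energies are given in electronic energy at B3LYP-D3(BJ)/def2-SVP in the gas phase, unless something else is named, and a barrier is counted from the separated molecules. At the level of the geometries, the calculation arrives at a barrier of 16.6 kcal/mol in electronic energy above the separated molecules at B3LYP-D3(BJ)/def2-SVP in the gas phase. And what separates the two sides of the step? For them it has a reaction energy of -37.1 kcal/mol in electronic energy between the separate, relaxed molecules of the two sides at B3LYP-D3(BJ)/def2-SVP in the gas phase.

A sceptic now asks for the same two figures at each further level, one functional after another. The saddle point stands at a barrier of 22.2 kcal/mol in electronic energy above the separated molecules at B3LYP/def2-SVP//B3LYP-D3(BJ)/def2-SVP in the gas phase. The two sides are separated by a reaction energy of -32.4 kcal/mol in electronic energy between the separate, relaxed molecules of the two sides at B3LYP/def2-SVP//B3LYP-D3(BJ)/def2-SVP in the gas phase. What is the shift? Going from B3LYP-D3(BJ)/def2-SVP to B3LYP/def2-SVP//B3LYP-D3(BJ)/def2-SVP, in electronic energy in the gas phase, raises the barrier, counted from the separated molecules, by 5.6 kcal/mol.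

What of the next level to question? Single points on the geometries yield a barrier of 20.2 kcal/mol in electronic energy above the separated molecules at ωB97X-D/def2-SVP//B3LYP-D3(BJ)/def2-SVP in the gas phase. For the two sides, the computed figure is a reaction energy of -41.7 kcal/mol in electronic energy between the separate, relaxed molecules of the two sides at ωB97X-D/def2-SVP//B3LYP-D3(BJ)/def2-SVP in the gas phase. Again, what is the shift? Going from B3LYP-D3(BJ)/def2-SVP to ωB97X-D/def2-SVP//B3LYP-D3(BJ)/def2-SVP, in electronic energy in the gas phase, raises the barrier, counted from the separated molecules, by 3.6 kcal/mol.

One change remains to be tested, that of the basis set. The saddle point now stands at a barrier of 18.8 kcal/mol in electronic energy above the separated molecules at B3LYP-D3(BJ)/def2-TZVP//B3LYP-D3(BJ)/def2-SVP in the gas phase. Between the two sides lies a reaction energy of -30.7 kcal/mol in electronic energy between the separate, relaxed molecules of the two sides at B3LYP-D3(BJ)/def2-TZVP//B3LYP-D3(BJ)/def2-SVP in the gas phase. And the shift for this level? Going from B3LYP-D3(BJ)/def2-SVP to B3LYP-D3(BJ)/def2-TZVP//B3LYP-D3(BJ)/def2-SVP, in electronic energy in the gas phase, raises the barrier, counted from the separated molecules, by 2.2 kcal/mol. Outside that comparison, for steps of this kind the more reliable ωB97M-V/def2-TZVP puts the reaction energy about 7 kcal/mol lower than B3LYP-D3(BJ)/def2-TZVP does, which would make it about -38 kcal/mol for this step.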